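`C/[N:3]=[C:4](C)/[CH:7]=[C:9](/c1ccoc1)[CH3:5]`

Notes for later: one saddle point, several levels.

Start with the reactant. N3 carries a methyl group and is double-bonded to C4. C4 carries another methyl group and joins C7, and C7 is double-bonded to C9. C9 holds a furan ring and the methyl carbon C5, whose hydrogen H5 is the atom to watch.

The step as drawn: `C/[N:3]=[C:4](C)/[CH:7]=[C:9](/c1ccoc1)[CH3:5]>>C[NH:3]/[C:4](C)=[CH:7]\[C:9](c1ccoc1)=[CH2:5]`.

The step drawn here, read from left to right, is a [1,5] sigmatropic shift of hydrogen from a methyl group, cis to the imine carbon and facing the lone pair of nitrogen, to the nitrogen of a 1-azadiene, giving a dienamine.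

Reading the two sides, H5-C5 breaks and H5-N3 forms. In the same step, C4-N3 drops to a single bond, C7-C4 rises to a double bond, C9-C7 drops to a single bond and C5-C9 rises to a double bond.

The saddle point and the minima on both sides were optimised at B3LYP-D3(BJ)/def2-SVP, and every other level here is a single point on those geometries. Open questions: how high is the barrier to moving H5 from C5 to N3, how far does that number differ from level to level, and where does the product end up?

What follows is electronic energy at B3LYP-D3(BJ)/def2-SVP in the gas phase, with each barrier counted from the reactant at its lowest located minimum, wherever nothing else is named.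

Moving H5 across costs a 22.4 kcal/mol barrier at B3LYP-D3(BJ)/def2-SVP in the gas phase, in electronic energy, above the reactant at its lowest located minimum. The first single point on the same structures brings a 26.3 kcal/mol barrier at B3LYP/6-31G(d)//B3LYP-D3(BJ)/def2-SVP in the gas phase, in electronic energy, above the reactant at its lowest located minimum. Next comes a 25.5 kcal/mol barrier at M06-2X/def2-TZVP//B3LYP-D3(BJ)/def2-SVP in the gas phase, in electronic energy, above the reactant at its lowest located minimum. The last single point brings a 21.9 kcal/mol barrier at PBE0-D3(BJ)/def2-TZVP//B3LYP-D3(BJ)/def2-SVP in the gas phase, in electronic energy, above the reactant at its lowest located minimum.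

Now the far end of the path, the product `C=C(/C=C(/C)NC)c1ccoc1`. On the optimised minima the calculation finds a reaction energy of 1.8 kcal/mol at B3LYP-D3(BJ)/def2-SVP in the gas phase, in electronic energy, between the reactant and the product, each at its lowest located minimum. The first single point brings a reaction energy of 5.7 kcal/mol at B3LYP/6-31G(d)//B3LYP-D3(BJ)/def2-SVP in the gas phase, in electronic energy, between the reactant and the product, each at its lowest located minimum. Next comes a reaction energy of 0.5 kcal/mol at M06-2X/def2-TZVP//B3LYP-D3(BJ)/def2-SVP in the gas phase, in electronic energy, between the reactant and the product, each at its lowest located minimum. The last entry for the product is a reaction energy of 1.2 kcal/mol at PBE0-D3(BJ)/def2-TZVP//B3LYP-D3(BJ)/def2-SVP in the gas phase, in electronic energy, between the reactant and the product, each at its lowest located minimum.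

Back to the barrier, for the shift at each level, in the same order as before. Starting with the first single point, going from B3LYP-D3(BJ)/def2-SVP to B3LYP/6-31G(d)//B3LYP-D3(BJ)/def2-SVP, in electronic energy in the gas phase, raises the barrier, counted from the reactant at its lowest located minimum, by 3.9 kcal/mol. Then the second one: going from B3LYP-D3(BJ)/def2-SVP to M06-2X/def2-TZVP//B3LYP-D3(BJ)/def2-SVP, in electronic energy in the gas phase, raises the barrier, counted from the reactant at its lowest located minimum, by 3.1 kcal/mol. Finally, going from B3LYP-D3(BJ)/def2-SVP to PBE0-D3(BJ)/def2-TZVP//B3LYP-D3(BJ)/def2-SVP, in electronic energy in the gas phase, moves the barrier, counted from the reactant at its lowest located minimum, by 0.5 kcal/mol: the two values count as about the same.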